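`C/[N+:1]([O-:7])=[CH:3]/C#N.COC[C:6]#[N:9]`

The bonds to be made are C3-N9 and O7-C6 in `C/[N+:1]([O-:7])=[CH:3]/C#N.COC[C:6]#[N:9]>>COC[C:6]1=[N:9][C@H:3](C#N)[N:1](C)[O:7]1`, and none is drawn as broken. C3-N1 drops to a single bond and N9-C6 drops to a double bond. The formal charges on N1 and O7 are gone on the right-hand side, where N1 keeps its methyl group, C3 keeps its hydrogen and its cyano group, and C6 carries the methoxymethyl chain of the second reactant. The product, `COC[C:6]1=[N:9][C@H:3](C#N)[N:1](C)[O:7]1`, holds a five-membered ring made of C6, N9, C3, N1 and O7.

As drawn, from left to right, this step is a 1,3-dipolar cycloaddition of a nitrone to a cyano group.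

The height of the saddle point on this path has no single value until several choices are named. Which kind of energy is quoted? How far does the height move from one kind to the next? And what becomes of it when other methods are applied to the same structures?

Unless something else is named, an energy here is an electronic energy at ωB97M-V/def2-TZVP on geometries from B3LYP-D3(BJ)/def2-SVP in the gas phase and a barrier is counted from the separated molecules. For the saddle point of this step, the calculation gives a barrier of 14.5 kcal/mol above the separated molecules, in electronic energy at ωB97M-V/def2-TZVP//B3LYP-D3(BJ)/def2-SVP in the gas phase.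

The zero-point term leads to a barrier of 15.6 kcal/mol above the separated molecules, in electronic energy with zero-point energy at ωB97M-V/def2-TZVP//B3LYP-D3(BJ)/def2-SVP in the gas phase. Enthalpy comes next, with a barrier of 15.0 kcal/mol above the separated molecules, in enthalpy at ωB97M-V/def2-TZVP//B3LYP-D3(BJ)/def2-SVP in the gas phase. The step to free energy brings a barrier of 28.4 kcal/mol above the separated molecules, in free energy (harmonic, 1 atm) at ωB97M-V/def2-TZVP//B3LYP-D3(BJ)/def2-SVP in the gas phase. The treatment of the low modes is the next choice, and it leads to a barrier of 29.0 kcal/mol above the separated molecules, in free energy (low modes after Grimme, 1 atm) at ωB97M-V/def2-TZVP//B3LYP-D3(BJ)/def2-SVP in the gas phase.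

The standard state of a dissolved species is a reference concentration, the amount per litre to which its free energy is referred, where a gas is referred to a reference pressure.

With the standard state changed, the harmonic treatment returns a barrier of 26.5 kcal/mol above the separated molecules, in free energy (harmonic, 1 M) at ωB97M-V/def2-TZVP//B3LYP-D3(BJ)/def2-SVP in the gas phase. The same change, applied to the treatment of the low modes, returns a barrier of 27.1 kcal/mol above the separated molecules, in free energy (low modes after Grimme, 1 M) at ωB97M-V/def2-TZVP//B3LYP-D3(BJ)/def2-SVP in the gas phase.

The structures stay fixed for the next comparison, and only the method behind the single-point energy is exchanged. What does each method give at those fixed structures? Keeping the structures of the saddle point and of the minima on both sides as B3LYP-D3(BJ)/def2-SVP gave them, the barrier in electronic energy above the separated molecules in the gas phase is 12.2 kcal/mol at B3LYP-D3(BJ)/def2-SVP, 10.2 kcal/mol at PBE0-D3(BJ)/def2-SVP, 18.2 kcal/mol at ωB97X-D/def2-TZVP and 14.5 kcal/mol at ωB97M-V/def2-TZVP. As a difference, with B3LYP-D3(BJ)/def2-SVP as the reference, PBE0-D3(BJ)/def2-SVP//B3LYP-D3(BJ)/def2-SVP gives a barrier, counted from the separated molecules, that is 2.0 kcal/mol lower, in electronic energy in the gas phase. In the same way, with B3LYP-D3(BJ)/def2-SVP as the reference, ωB97X-D/def2-TZVP//B3LYP-D3(BJ)/def2-SVP gives a barrier, counted from the separated molecules, that is 6.0 kcal/mol higher, in electronic energy in the gas phase.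

Where does the step lead?

The path shows a reaction energy of -10.1 kcal/mol between the minima at the two ends of the path, in electronic energy at B3LYP-D3(BJ)/def2-SVP in the gas phase.

The path has a reaction energy of -15.9 kcal/mol between the minima at the two ends of the path, in electronic energy at ωB97M-V/def2-TZVP//B3LYP-D3(BJ)/def2-SVP in the gas phase.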